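What barrier does the step `COCc1ccc([C:6]#[N+:1][S-:4])cc1.Br[C:9]#[CH:3]>>COCc1ccc(-[c:6]2[n:1][s:4][cH:3][c:9]2Br)cc1` have in two calculations on one set of geometries, and where does it stand among the steps of its class?

C6 of `COCc1ccc([C:6]#[N+:1][S-:4])cc1` carries an aryl group, a benzene ring with a methoxymethyl group para to C6, and is joined by a triple bond to N1, which bears the formal positive charge; next to N1 stands S4, with the formal negative charge. In `[CH:3]#[C:9]Br` the two alkyne carbons carry different substituents: C9 bears bromine and C3 bears hydrogen. As drawn, from left to right, this step is a 1,3-dipolar cycloaddition of a nitrile sulfide to an alkyne.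

The chain of C6, N1 and S4 offers C6 and S4 as its two ends, and the alkyne offers C9 and C3. Two bonds form. C6-C9 joins the aryl-bearing carbon of the chain to the bromine-bearing carbon of the alkyne. S4-C3 joins the sulfur to the hydrogen-bearing carbon. No bond breaks: N1 stays bonded to both C6 and S4, and every atom of the two reactants is present in the product. C6-N1 is drawn as a triple bond in the reactant and as a ring bond in the product, and so is C9-C3. The formal charges on N1 and S4 are gone.

What is new in `COCc1ccc(-c2nscc2Br)cc1` is a five-membered ring of three carbons, one nitrogen and one sulfur, with the aryl group and the bromine on neighbouring carbons and the hydrogen on the carbon bonded to sulfur.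

Geometries from B3LYP-D3(BJ)/def2-SVP; on them electronic energies in the gas phase, barriers from the separated molecules. 7.6 kcal/mol at B3LYP-D3(BJ)/def2-SVP, 9.4 kcal/mol at B3LYP-D3(BJ)/def2-TZVP: this step's barrier moves by +1.8 kcal/mol between the two. Of its class 298 steps are computed alike: for them that move has a median of +2.4 kcal/mol, and eight of ten lie between +1.8 kcal/mol and +3.4 kcal/mol: this step lies at the lower edge of that span. The barrier at B3LYP-D3(BJ)/def2-SVP with the class's median added came within 1.0 kcal/mol of the barrier at B3LYP-D3(BJ)/def2-TZVP in eight of ten or more of these steps: allow for as much on a next step of the class. On this step itself 7.6 kcal/mol with the median added gives 10.0 kcal/mol, 0.6 kcal/mol from the 9.4 kcal/mol at B3LYP-D3(BJ)/def2-TZVP: within that allowance.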